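`FC(F)[C:9]#[N+:2][S-:1].C[C:7](C)=[N:4]C(F)(F)F`

A difluoromethyl group sits on C9 of the nitrile sulfide `FC(F)[C:9]#[N+:2][S-:1]`, at one end of a chain that runs from C9 through N2 to S1. The drawing puts a formal plus charge on N2 and a formal minus charge on S1. Two methyl groups sit on C7 of the imine `C[C:7](C)=[N:4]C(F)(F)F`, and a trifluoromethyl group sits on N4, the other end of its carbon-nitrogen double bond. The product side has one molecule, `C[C:7]1(C)[S:1][N:2]=[C:9](C(F)F)[N:4]1C(F)(F)F`, drawn with no formal charges. Its ring has five members: one sulfur, two nitrogens and two carbons.

The step drawn here, read from left to right, is a 1,3-dipolar cycloaddition of a nitrile sulfide to an imine.

Two bonds form, one at each end of the chain of the nitrile sulfide. C9 takes the nitrogen of the imine in the new bond C9-N4. S1 takes the carbon of the imine in the new bond S1-C7. The sulfur end of the chain therefore lands on the carbon with the two methyl groups, and the carbon end with its difluoromethyl group lands on the nitrogen with the trifluoromethyl group. N4-C7 drops to a single bond. C9-N2, drawn triple on the reactant side, is drawn double on the product side. No pair of bonded atoms comes apart altogether: what is gone is one bond's worth of link from each of these two pairs.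

A single level serves throughout, B3LYP-D3(BJ)/def2-SVP in the gas phase, for geometries and harmonic frequencies too; in this class two molecules become one; a reaction energy here is the product side's energy less the reactant side's, taken between the separate, relaxed molecules of the two sides. For this step the calculation gives a reaction energy of -43.0 kcal/mol in electronic energy and of -39.3 kcal/mol with zero-point energy: its correction is +3.7 kcal/mol. Zero-point energy is what vibrations hold even at absolute zero; one molecule made from two has more vibrations than the two had together. Whatever the class, over 22,029 computed steps in which two molecules become one, the largest with 28 non-hydrogen atoms, around a median of +4.5 kcal/mol, four in five of the corrections lie from +3.4 kcal/mol to +5.6 kcal/mol; without a class to go by, the estimate is the electronic reaction energy plus 4.5 kcal/mol, give or take 1.1 kcal/mol. That margin comes from the classes counted, most of them cycloadditions, and holds less often outside them. +3.9 kcal/mol is the median correction of 69 counted steps of this one class; four in five of them lie from +3.4 kcal/mol to +4.7 kcal/mol; this step lies inside that range. The reaction energy with zero-point energy of a further step of this class is estimated by its electronic reaction energy plus 3.9 kcal/mol, the margin being 0.8 kcal/mol, as far as that range reaches from the median; neither margin says how accurate a reaction energy is at this level: each measures the spread of the correction. Worked on this step, the rule by the count of molecules gives -38.5 kcal/mol; computed: -39.3 kcal/mol; 0.8 kcal/mol apart, inside the count's margin of 1.1 kcal/mol. The class's rule yields -43.0 kcal/mol plus 3.9 kcal/mol, that is -39.1 kcal/mol, and leaves 0.2 kcal/mol to the computed -39.3 kcal/mol: inside the class's margin of 0.8 kcal/mol; here the class's rule comes nearer.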